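Notes to self on one step, starting from the drawing.

The reaction as drawn: `C[C:7]#[N+:2][CH2-:8].C[C:1](C)=[CH:3]C1OCCO1>>C[C:7]1=[N:2][CH2:8][C@H:3](C2OCCO2)[C:1]1(C)C`. In the first partner, C7 carries a methyl group and is bonded to N2, which bears the formal positive charge. N2 is bonded to C8, a methylene end with the formal negative charge. In the second partner, C1 carries two methyl groups. C3 carries one hydrogen and the ring carbon of a cyclic acetal. That acetal ring is five-membered, with two oxygen atoms. Two bonds form, C7-C1 and C8-C3, and C1-C3 drops to a single bond while C7-N2 drops from a triple to a double bond. The new ring of the product has five members.

The step drawn here, read from left to right, is a 1,3-dipolar cycloaddition of a nitrile ylide to an alkene.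

From the structures one would expect a bent high-energy dipole to react readily even with an alkene that has no electron-withdrawing group. The forecaster reasoned that joining C7 to the gem-dimethyl carbon C1 would build a quaternary centre at some cost. It argued that the nucleophilic end of the dipole would land on the more nucleophilic end of the alkene. The forecaster concluded that both factors should lift the barrier above that of an activated alkene, and it expected the ylide's own reactivity to hold the barrier back. The forecaster reasoned that trading a pi bond and a reactive dipole for two strong carbon-carbon sigma bonds would run downhill, and it expected the lost delocalization of the ylide to take back only a little.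

Time for energies: here the level is ωB97M-V/def2-TZVP//B3LYP-D3(BJ)/def2-SVP in the gas phase, energies are told in electronic energy and a barrier is measured from the separated molecules, save where something else is named. The calculation gives a barrier that comes to 6.6 kcal/mol in electronic energy above the separated molecules at ωB97M-V/def2-TZVP//B3LYP-D3(BJ)/def2-SVP in the gas phase. The blind forecast of 13.0 kcal/mol for the barrier in electronic energy above the separated molecules at ωB97M-V/def2-TZVP//B3LYP-D3(BJ)/def2-SVP in the gas phase turned out 6.4 kcal/mol too high.

Kind of energy next, starting from that bare electronic value. Zero-point energy is the vibrational energy a molecule keeps even in its lowest state. Adding it gives a barrier that comes to 7.6 kcal/mol in electronic energy with zero-point energy above the separated molecules at ωB97M-V/def2-TZVP//B3LYP-D3(BJ)/def2-SVP in the gas phase. Enthalpy brings a barrier that comes to 7.1 kcal/mol in enthalpy above the separated molecules at ωB97M-V/def2-TZVP//B3LYP-D3(BJ)/def2-SVP in the gas phase. Free energy brings a barrier that comes to 20.2 kcal/mol in free energy (harmonic, 1 atm) above the separated molecules at ωB97M-V/def2-TZVP//B3LYP-D3(BJ)/def2-SVP in the gas phase. Swapping the treatment of the low modes yields a barrier that comes to 20.7 kcal/mol in free energy (low modes after Grimme, 1 atm) above the separated molecules at ωB97M-V/def2-TZVP//B3LYP-D3(BJ)/def2-SVP in the gas phase. Moving the standard state yields a barrier that comes to 18.3 kcal/mol in free energy (harmonic, 1 M) above the separated molecules at ωB97M-V/def2-TZVP//B3LYP-D3(BJ)/def2-SVP in the gas phase and, for the other low-mode treatment, a barrier that comes to 18.8 kcal/mol in free energy (low modes after Grimme, 1 M) above the separated molecules at ωB97M-V/def2-TZVP//B3LYP-D3(BJ)/def2-SVP in the gas phase.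

So far every barrier starts from the separated molecules. The two partners also form a complex, and that gives a second starting point. Counted from the complex of the two partners the barrier in electronic energy at B3LYP-D3(BJ)/def2-SVP in the gas phase is 7.3 kcal/mol higher than counted from the separated molecules. One caution: in a basis of this size each partner borrows the other's basis functions once the two are close, which lowers the complex and the transition state by a few kcal/mol against the separated molecules (basis-set superposition). The minimum at the reactant end of the path is that complex. Counted from it, the step has a barrier that comes to 12.1 kcal/mol in electronic energy above the complex of the two partners at ωB97M-V/def2-TZVP//B3LYP-D3(BJ)/def2-SVP in the gas phase. Free energy from the same zero shows a barrier that comes to 15.8 kcal/mol in free energy (harmonic, 1 atm) above the complex of the two partners at ωB97M-V/def2-TZVP//B3LYP-D3(BJ)/def2-SVP in the gas phase. Swapping the low-mode treatment shows a barrier that comes to 14.1 kcal/mol in free energy (low modes after Grimme, 1 atm) above the complex of the two partners at ωB97M-V/def2-TZVP//B3LYP-D3(BJ)/def2-SVP in the gas phase.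

Now where the step leads. The step has a reaction energy of -79.5 kcal/mol in electronic energy between the separate, relaxed molecules of the two sides at ωB97M-V/def2-TZVP//B3LYP-D3(BJ)/def2-SVP in the gas phase. The blind forecast of -52.0 kcal/mol for the reaction energy in electronic energy between the separate, relaxed molecules of the two sides at ωB97M-V/def2-TZVP//B3LYP-D3(BJ)/def2-SVP in the gas phase turned out 27.5 kcal/mol too high. The path has a reaction energy of -72.3 kcal/mol in electronic energy between the minima at the two ends of the path at ωB97M-V/def2-TZVP//B3LYP-D3(BJ)/def2-SVP in the gas phase. The same path has a reaction energy of -63.7 kcal/mol in electronic energy between the minima at the two ends of the path at B3LYP-D3(BJ)/def2-SVP in the gas phase.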